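Start from what is drawn. In `c1ccc(C[N:1]=[N+:4]=[N-:3])cc1` the benzyl group sits on N1, N4 is the central nitrogen with the formal plus charge, and N3 is the bare terminal nitrogen with the formal minus charge. In `C[C:2]1=[CH:9]C1` the double bond C2-C9 lies in a three-membered ring: C2 carries the methyl group, C9 carries one hydrogen, and the third ring carbon is an unlabelled methylene. Each reactant therefore has two different ends, so two pairings are possible.

Both pairings do the same overall job. N1 and N3 each take a new bond to a ring carbon, N1-N4 drops to a single bond, and C2-C9 drops to a single bond. A five-membered ring ends up fused to the three-membered one.

The methyl-bearing carbon at substituted nitrogen path makes N1-C2 and N3-C9: `c1ccc(C[N:1]=[N+:4]=[N-:3])cc1.C[C:2]1=[CH:9]C1>>C[C@@:2]12C[C@@H:9]1[N:3]=[N:4][N:1]2Cc1ccccc1`. Here the benzyl-bearing nitrogen ends up bonded to the carbon with the methyl group. The methyl-bearing carbon at terminal nitrogen path makes N1-C9 and N3-C2: `c1ccc(C[N:1]=[N+:4]=[N-:3])cc1.C[C:2]1=[CH:9]C1>>C[C@@:2]12C[C@@H:9]1[N:1](Cc1ccccc1)[N:4]=[N:3]2`. Here the benzyl-bearing nitrogen ends up bonded to the carbon with the hydrogen.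

Which pairing has the lower barrier? The forecaster reasoned that the methyl group would push electron density into the double bond and leave C9 as the more nucleophilic carbon. It reasoned that N3 would be the more electrophilic end of the azide and N1 the more nucleophilic end. The forecaster thought that the best electronic match would pair C9 with N3 and C2 with N1. The forecaster argued that the benzyl group on N1 would come close to the methyl group on C2 in that pairing. It expected this contact to matter less than the electronic match. The forecaster expected that the methyl-bearing carbon at substituted nitrogen path would have the lower barrier, and it guessed a size for the gap as well.

Energies are given in electronic energy at ωB97M-V/def2-TZVP//B3LYP-D3(BJ)/def2-SVP in the gas phase, unless something else is named, and a barrier is counted from the separated molecules. On the direction, the blind forecast that the methyl-bearing carbon at substituted nitrogen path would have the lower barrier does not hold: the barrier in electronic energy above the separated molecules at ωB97M-V/def2-TZVP//B3LYP-D3(BJ)/def2-SVP in the gas phase on the methyl-bearing carbon at terminal nitrogen path, 14.4 kcal/mol, is lower than that on the methyl-bearing carbon at substituted nitrogen path, 15.5 kcal/mol. The blind forecast of 1.5 kcal/mol for the gap by which the methyl-bearing carbon at substituted nitrogen path would lie below the other, both barriers taken in electronic energy above the separated molecules at ωB97M-V/def2-TZVP//B3LYP-D3(BJ)/def2-SVP in the gas phase, came out 2.6 kcal/mol too large.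

The methyl-bearing carbon at terminal nitrogen path is favoured over the methyl-bearing carbon at substituted nitrogen path, of the paths computed: in the calculation, the barrier in electronic energy above the separated molecules at ωB97M-V/def2-TZVP//B3LYP-D3(BJ)/def2-SVP in the gas phase of the methyl-bearing carbon at substituted nitrogen path lies 1.1 kcal/mol above that of the methyl-bearing carbon at terminal nitrogen path.

What do the two transition states look like? The reacting atoms form a ring of five atoms at each of them. For the notes on bond change: bond orders are Wiberg bond orders in the IAO basis, at B3LYP-D3(BJ)/def2-SVP.

Then the methyl-bearing carbon at substituted nitrogen path, with N1-C2 and N3-C9 as the new bonds. In the optimised structure, N3-C9 at the transition state of the methyl-bearing carbon at substituted nitrogen path, 2.22 Å, is shorter than N1-C2, 2.29 Å. N1-C2 stands at 23% of its change in bond order at the transition state of the methyl-bearing carbon at substituted nitrogen path, and N3-C9 stands at 26% of its change in bond order. Read by bond order, at the transition state of the methyl-bearing carbon at substituted nitrogen path, N3-C9 and N1-C2 are about equally far along.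

Now the methyl-bearing carbon at terminal nitrogen path, with N1-C9 and N3-C2 as the new bonds. Its optimised structure has this pair of distances: N1-C9 at the transition state of the methyl-bearing carbon at terminal nitrogen path, 2.24 Å, and N3-C2, 2.26 Å, are about the same. N1-C9 stands at 26% of its change in bond order at the transition state of the methyl-bearing carbon at terminal nitrogen path, and N3-C2 stands at 25% of its change in bond order. N1-C9 and N3-C2 are about equally far along at the transition state of the methyl-bearing carbon at terminal nitrogen path.

Where on the path do these saddle points stand? The transition state is early in both paths.

Now the product side. The reaction energy in electronic energy between the separate, relaxed molecules of the two sides at ωB97M-V/def2-TZVP//B3LYP-D3(BJ)/def2-SVP in the gas phase on the methyl-bearing carbon at terminal nitrogen path, -56.7 kcal/mol, and that on the methyl-bearing carbon at substituted nitrogen path, -56.5 kcal/mol, are about the same.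

One more pair of barriers goes in these notes: the barrier in electronic energy above the separated molecules at B3LYP-D3(BJ)/def2-SVP in the gas phase on the methyl-bearing carbon at terminal nitrogen path, 9.0 kcal/mol, and that on the methyl-bearing carbon at substituted nitrogen path, 9.6 kcal/mol, are about the same.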